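The forecaster thought of the nitrone at once: a reactive dipole, unsubstituted at carbon. I put the drawing beside that thought: `c1ccc([N+:2](=[CH2:4])[O-:3])cc1.c1coc(C[C:5]#[CH:8])n1>>c1ccc([N:2]2[CH2:4][CH:8]=[C:5](Cc3ncco3)[O:3]2)cc1`. As drawn, from left to right, this step is a 1,3-dipolar cycloaddition of a nitrone to an alkyne. Partner A is `[CH2:4]=[N+:2]([O-:3])c1ccccc1`, which bears N2, O3 and C4, and partner B is `[CH:8]#[C:5]Cc1ncco1`, which bears C5 and C8.

I read the atoms one at a time. C4 is the methylene end of partner A. It is double-bonded to N2. N2 also carries O3 and the phenyl ring. C8 is the terminal carbon of the alkyne. C5 is the internal carbon, and it carries the methylene link to the oxazole ring. Two bonds form: C4-C8 and O3-C5. A ring of five atoms closes in the product.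

Now the forecaster's line, step by step. It reasoned that the methylene spacer would insulate the oxazole ring from the alkyne. The forecaster judged the alkyne close to an unactivated one, and it thought the nearly neutral substituent would give no help. The forecaster guessed a figure for the barrier from that. Next came the lengths. The forecaster argued that the terminal carbon C8 would be the easier one to reach. It reasoned that the frontier interaction from the highest occupied orbital of the nitrone would place more development on C4-C8. It expected O3-C5 to trail slightly, with a somewhat longer distance guessed for that bond. The forecaster concluded that the transition state would be early, since the step should release energy and both bonds should still be long there.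

That is the forecast. I turn to the calculation. The saddle point is genuine, with a single imaginary frequency of 397i cm-1. The path has a single stage.

I begin with geometry. The optimised structure has C4-C8 measuring 2.20 Å at the transition state. The forecast of 2.20 Å for C4-C8 proved exactly right, which counts as a hit. The carbon-oxygen contact comes next, with O3-C5 measuring 2.23 Å. The forecast of 2.32 Å for O3-C5 proved 0.09 Å too long, which counts as a hit. Looking past the saddle point, I find C4-C8 measuring 1.51 Å at the product end of the path and O3-C5 measuring 1.37 Å.

Now I need energies, and I fix the terms before any of them: here the level is ωB97M-V/def2-TZVP//B3LYP-D3(BJ)/def2-SVP in the gas phase, energies are told in electronic energy and a barrier is measured from the complex of the two partners, save where something else is named. Reaching the saddle point has a price. The electronic distortion energy of partner A at B3LYP-D3(BJ)/def2-SVP in the gas phase, 8.9 kcal/mol, and that of partner B, 9.2 kcal/mol, are about the same. Against that stands an electronic interaction energy of -15.7 kcal/mol between the two distorted partners at the transition state at B3LYP-D3(BJ)/def2-SVP in the gas phase.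

The climb comes in two figures. The first is a barrier of 2.3 kcal/mol above the separated molecules, in electronic energy at B3LYP-D3(BJ)/def2-SVP in the gas phase. The second is a barrier of 14.7 kcal/mol above the complex of the two partners, in electronic energy at ωB97M-V/def2-TZVP//B3LYP-D3(BJ)/def2-SVP in the gas phase. The blind forecast of 14.0 kcal/mol for the barrier in electronic energy above the complex of the two partners at ωB97M-V/def2-TZVP//B3LYP-D3(BJ)/def2-SVP in the gas phase proved 0.7 kcal/mol too low, which counts as a hit. The whole step comes to a reaction energy of -49.9 kcal/mol between the minima at the two ends of the path, in electronic energy at ωB97M-V/def2-TZVP//B3LYP-D3(BJ)/def2-SVP in the gas phase.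

One question remains: how far have the bonds come? I settle the terms for that too: charges are IAO charges and bond orders are Wiberg bond orders in the IAO basis, at B3LYP-D3(BJ)/def2-SVP. I check the partners themselves and find a net charge of 0.00 e on partner A at the transition state and a net charge of 0.00 e on partner B at the transition state. On the methylene end, the calculation has C4 with a charge of -0.26 e at the reactant end of the path, and then C4 with a charge of -0.18 e at the transition state. The new bonds carry a bond order of 0.33 for C4-C8 and a bond order of 0.24 for O3-C5. The bonds inside the partners carry a bond order of 1.38 for C4-N2, a bond order of 2.54 for C8-C5 and a bond order of 1.23 for N2-O3. The two forming bonds have made 28% of their change in bond order on average. The blind forecast that the transition state would be early holds: the saddle point is early.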